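In `C/[C:8](O)=[CH:6]\C[CH:7](N)[NH:2]C>>C[C:8](O)([CH:6]1C[CH:7]1N)[NH:2]C`, C8 carries a hydroxy group and a methyl group and stands doubly bonded to C6, while C7, two bonds along the chain from C6, carries an amino group and the methylamino nitrogen N2.

The steps of one class all share one pattern of changing bonds between the same elements; in this step a carbon-carbon bond forms, a carbon-nitrogen bond forms, a carbon-nitrogen bond breaks and a carbon-carbon double bond becomes a single bond; the members are steps that start from one molecule, taken from two public data sets and computed anew. Of a structure only the changing bonds, and which of them have an atom in common, decide on membership; 10 non-hydrogen atoms is the largest member's size.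

The reactant is an open chain, an enol at one end. One methylene group separates C6 from C7, and C6 and C7 each bear one hydrogen. N2 bears a methyl group and one hydrogen. C7-C6 forms across that methylene group. N2-C8 forms and C7-N2 breaks: the methylamino group passes from C7 to C8. C8-C6 drops to a single bond. At the saddle point the reacting atoms C6, C7, C8 and N2 form a ring of four atoms. The product holds a new three-membered carbon ring, made of C6, C7 and the methylene carbon. In it C7 bears the amino group and C6 bears C8, now a saturated carbon with hydroxy, methyl and methylamino groups.

Both barriers are electronic energies in the gas phase, counted from the minimum at the reactant end of the path, on geometries from B3LYP-D3(BJ)/def2-SVP. At M06-2X/def2-TZVP this step's barrier is 72.1 kcal/mol, at ωB97M-V/def2-TZVP 70.1 kcal/mol: a move by -2.0 kcal/mol. Over 182 steps of the class, computed alike, that change has a median of -1.1 kcal/mol; its middle eight tenths run from -2.2 kcal/mol to -0.2 kcal/mol: this step lies inside that span. What to allow for on a next step of this class computed alike: 1.1 kcal/mol around the barrier at M06-2X/def2-TZVP with the class's median added, as in eight of ten or more of these steps. With nothing added this step's barriers at M06-2X/def2-TZVP and at ωB97M-V/def2-TZVP lie 2.0 kcal/mol apart; the sum with the median, 71.0 kcal/mol, is 0.9 kcal/mol off, within the allowance. This step is one of the 182 steps counted.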